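`C/[N+:5]([CH2-:3])=[CH:6]\C#N.O=C(C(F)(F)F)[CH:1]=[CH2:7]`

How does the ring closure change when the group on C1 of the alkene is trifluoroacetyl in one case and tert-butyl in the other?

Start with what the drawings show. Both reactions use the same azomethine ylide, `[CH2-:3]/[N+:5](C)=[CH:6]/C#N`. Its nitrogen N5 carries a methyl group and stands between C3, a bare methylene end, and C6, which bears the cyano group. The alkene has C7 as its bare methylene end and C1 as the carbon that bears the varied group. In the trifluoroacetyl member the alkene is `[CH2:7]=[CH:1]C(=O)C(F)(F)F`, with a carbonyl carbon attached to C1; in the tert-butyl member it is `[CH2:7]=[CH:1]C(C)(C)C`, with a quaternary carbon attached to C1. The change sits directly on a reacting atom. Two bonds form, C6-C7 and C3-C1, and C7-C1 and N5-C6 each drop to a single bond. The product of the trifluoroacetyl member, `CN1C[C@@H](C(=O)C(F)(F)F)C[C@H]1C#N`, is a five-membered ring with nitrogen in it.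

From these structures a forecaster reasoned that electron flow from the ylide into the alkene would govern the reaction. It reasoned that the willingness of the alkene to accept that density should matter most. The forecaster expected the tert-butyl alkene to have no accepting ability and expected its group on C1 to stand in the way of C3. The forecaster expected the trifluoroacetyl carbonyl to pull the empty orbital of the alkene far down through conjugation. It thought the flat carbonyl would stand less in the way on C1. The forecaster concluded that the trifluoroacetyl member should have the lower barrier, and it guessed a figure for the gap.

Unless something else is named, an energy here is an electronic energy at ωB97M-V/def2-TZVP on geometries from B3LYP-D3(BJ)/def2-SVP in the gas phase, and a barrier is counted from the separated molecules. The members are compared by their endo transition states, and the exo ones are left out. The blind forecast that the trifluoroacetyl member would have the lower barrier holds: the barrier in electronic energy above the separated molecules at ωB97M-V/def2-TZVP//B3LYP-D3(BJ)/def2-SVP in the gas phase for the tert-butyl member, 5.6 kcal/mol, is higher than that for the trifluoroacetyl member, -9.9 kcal/mol. On the size of the gap, the blind forecast of 8.0 kcal/mol for the gap by which the trifluoroacetyl member would lie below the other, both barriers taken in electronic energy above the separated molecules at ωB97M-V/def2-TZVP//B3LYP-D3(BJ)/def2-SVP in the gas phase, came out 7.5 kcal/mol too small. In the calculation, the barrier in electronic energy above the separated molecules at ωB97M-V/def2-TZVP//B3LYP-D3(BJ)/def2-SVP in the gas phase of the trifluoroacetyl member lies 15.5 kcal/mol below that of the tert-butyl member.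

Now to the transition state of each member. The bond orders are of Wiberg's kind, in the IAO basis and the charges are IAO charges, at B3LYP-D3(BJ)/def2-SVP. The varied group stands on C1. The bond to ask about now is C3-C1. C3-C1 at the transition state of the trifluoroacetyl member, 2.69 Å, is longer than that bond at the transition state of the tert-butyl member, 2.39 Å.

Now the other new bond, C6-C7, which joins the cyano-bearing carbon to the methylene end of the alkene. The two members are about the same in the C6-C7 distance and the charge on C6, all at the transition state. Inside the trifluoroacetyl member, C6-C7 at the transition state of the trifluoroacetyl member, 2.38 Å, is shorter than C3-C1, 2.69 Å. Inside the tert-butyl member, C6-C7 at the transition state of the tert-butyl member, 2.40 Å, and C3-C1, 2.39 Å, are about the same. For that same member, C3-C1 and C6-C7 are about equally far along at the transition state of the tert-butyl member.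

Three atoms of the forming ring have charges to set side by side. Start with C1, the atom that bears the varied group: the charge on C1 at the transition state of the trifluoroacetyl member, -0.24 e, is more negative than that at the transition state of the tert-butyl member, -0.16 e. Its new partner C3 comes then: the charge on C3 at the transition state of the trifluoroacetyl member, -0.21 e, is more positive than that at the transition state of the tert-butyl member, -0.24 e. The remaining alkene carbon is C7: the charge on C7 at the transition state of the tert-butyl member, -0.30 e, is more negative than that at the transition state of the trifluoroacetyl member, -0.23 e.

Seen along the whole reaction path, the transition state is early in both members. At the end of the step the ring is closed, and the reaction energy in electronic energy between the separate, relaxed molecules of the two sides at ωB97M-V/def2-TZVP//B3LYP-D3(BJ)/def2-SVP in the gas phase for the trifluoroacetyl member, -63.7 kcal/mol, is higher than that for the tert-butyl member, -65.5 kcal/mol.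

Does the C3-C1 distance at the transition state go along with the barrier in this pair?

In this pair the lower barrier in electronic energy above the separated molecules at ωB97M-V/def2-TZVP//B3LYP-D3(BJ)/def2-SVP in the gas phase goes with the longer C3-C1 distance at the transition state.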